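How far does the barrier of this step shift between two kinds of calculation, and what do I allow for on the next step of its class?

Take the groups on the reacting atoms as they are drawn in `CC/[CH:7]=[N+:8](/C)[O-:5].N#CC[CH:3]=[CH2:6]>>CC[C@@H:7]1[N:8](C)[O:5][CH2:6][C@@H:3]1CC#N`. As drawn, from left to right, this step is a 1,3-dipolar cycloaddition of a nitrone to an alkene. The nitrone is `CC/[CH:7]=[N+:8](/C)[O-:5]`. Its carbon C7 bears an ethyl group and one hydrogen and is double-bonded to N8. N8 also bears a methyl group and O5. N8 carries the formal positive charge, and O5, bonded to nothing else, carries the formal negative charge. The alkene is `N#CC[CH:3]=[CH2:6]`. Its double bond joins C3 and C6. C6 is a methylene end with two hydrogens. C3 bears one hydrogen and a methylene group, and that methylene group carries the cyano group, so the cyano group stands one carbon away from C3 and takes no part in the bond changes.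

Now pair the ends. C7 of the nitrone meets C3 of the alkene, and C7-C3 forms as a new carbon-carbon bond. O5 meets C6, and O5-C6 forms as a new carbon-oxygen bond. C7-N8 drops to a single bond, and C3-C6 drops to a single bond. N8 and O5 end up with no formal charge.

The product `CC[C@@H:7]1[N:8](C)[O:5][CH2:6][C@@H:3]1CC#N` holds a new five-membered ring, with its nitrogen and oxygen bonded to each other. In it, C7 bears the ethyl group and a hydrogen, C3 bears a hydrogen and the cyano-bearing methylene group, and both carbons are stereocentres as drawn.

Counted from the separated molecules: electronic energies, gas phase, geometries from B3LYP-D3(BJ)/def2-SVP throughout. This step's numbers are for its exo transition state, which lies above the endo one. From B3LYP/def2-SVP to B3LYP-D3(BJ)/def2-SVP this step's barrier goes from 19.0 kcal/mol to 9.8 kcal/mol: by -9.2 kcal/mol. Among the 299 steps of its class computed alike the median move is -8.6 kcal/mol; between -10.1 kcal/mol and -7.3 kcal/mol lie eight of ten: this step lies inside that span. In eight of ten or more of these steps the class's median, added to the barrier at B3LYP/def2-SVP, gave the barrier at B3LYP-D3(BJ)/def2-SVP to within 1.5 kcal/mol: on a next step of the class computed alike allow for that much. Held against this step: the sum, 10.4 kcal/mol, lies 0.6 kcal/mol from the barrier at B3LYP-D3(BJ)/def2-SVP, 9.8 kcal/mol: inside the allowance.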